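`C[N-:9][N+:7]#[C:5]C1CC1.C/[CH:2]=[N:4]/C`

Notes to self, for rereading later. The ring to keep in my head has five atoms, N9, N7, C5, N4 and C2, and every bond worth watching lies inside it. The step as drawn: `C[N-:9][N+:7]#[C:5]C1CC1.C/[CH:2]=[N:4]/C>>C[N:9]1[N:7]=[C:5](C2CC2)[N:4](C)[C@H:2]1C`.

The step drawn here, read from left to right, is a 1,3-dipolar cycloaddition of a nitrile imine to an imine.

Left side of the drawing. The chain runs N9, N7, C5. N9 carries a methyl group and the formal minus charge, N7 carries the formal plus charge, and C5 carries a cyclopropyl group, with a triple bond drawn between N7 and C5. In the second molecule, C2 carries a methyl group and one hydrogen, N4 carries a methyl group, and a double bond joins the two.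

Now the right side. C5 is bonded to N4 and N9 is bonded to C2, so the five atoms close into a ring of three nitrogens and two carbons. Two bonds form: C5-N4 and N9-C2. C5-N7 is drawn triple on the left and double on the right, N4-C2 drops to a single bond, and N9-N7 is drawn single on both sides. The formal charges are gone from the right side, and C2 is drawn with a defined configuration. The drawing tells me which bonds change. It leaves open how high the climb is and where the top of it lies.

Ground rules for the numbers. Here the level is B3LYP-D3(BJ)/def2-SVP in the gas phase, energies are told in electronic energy and a barrier is measured from the complex of the two partners, save where something else is named. As for the bonds, by bond order is meant the Wiberg bond order in the IAO basis, by charge the IAO charge.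

Where does the transition state lie? The transition state comes at 26% of the stretch of the path in which the bonds change. Judged by how far the bond changes have come at the transition state, 23% on average (under 40% early, over 60% late), the transition state is early; the per cent of the stretch says where it lies on the way, which is another measure. Along the path the bonds change in one stage.

How high is that transition state? The calculation finds a 9.1 kcal/mol barrier in electronic energy above the complex of the two partners at B3LYP-D3(BJ)/def2-SVP in the gas phase. Right beside it stands a 10.9 kcal/mol barrier in electronic energy above the complex of the two partners at ωB97M-V/def2-TZVP//B3LYP-D3(BJ)/def2-SVP in the gas phase.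

Now the path itself, from the reactant end, with C5-N4 and N9-C2 as the two distances to watch. The point at 25% of the stretch of the path in which the bonds change has an electronic energy at B3LYP-D3(BJ)/def2-SVP in the gas phase of 9.1 kcal/mol above the complex of the two partners, with 2.13 Å for C5-N4 (bond order 0.28), 2.40 Å for N9-C2 (0.20).

Then the same two bonds, C5-N4 and N9-C2, once more. The point at 74% of that stretch has an energy of -25.8 kcal/mol, with 1.45 Å for C5-N4 (bond order 0.98), 1.77 Å for N9-C2 (0.77).

The path goes on beyond the point at 74% of that stretch: the energy there is still 24.8 kcal/mol above the minimum at the product end of the path. The calculation gives a reaction energy of -50.6 kcal/mol in electronic energy between the minima at the two ends of the path at B3LYP-D3(BJ)/def2-SVP in the gas phase.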